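`O=[C:9]1[CH2:3][C@@H:2](c2ncco2)[O:6]1`

Question: what does each molecule of this step contain, and which bonds between the labelled atoms separate its two sides? C2 carries one hydrogen and an oxazole ring, attached through the ring carbon that lies between the ring nitrogen and the ring oxygen; its neighbour C3 is a methylene group, and C9 carries the carbonyl oxygen. The step as drawn is `O=[C:9]1[CH2:3][C@@H:2](c2ncco2)[O:6]1>>O=[C:9]=[CH2:3].c1coc([CH:2]=[O:6])n1`. As drawn, from left to right, this step is a [2+2] cycloreversion of a beta-lactone to a ketene and a carbonyl compound. The reactant `O=[C:9]1[CH2:3][C@@H:2](c2ncco2)[O:6]1` is a lactone with a ring of four atoms, in which C9 is bonded to C3 and O6, and C2 closes the ring through the same two atoms. Two molecules stand on the product side. One is the ketene `[CH2:3]=[C:9]=O`, built from C3, C9 and the carbonyl oxygen. The other is the aldehyde `[O:6]=[CH:2]c1ncco1`, in which C2 and O6 make up the formyl group on the oxazole ring. Two ring bonds break: C3-C2 and O6-C9. No pair of atoms that is unbonded in the reactant is bonded on the product side. C3-C9 rises to a double bond, and C2-O6 rises to a double bond. C2 is a stereocentre in the lactone and the carbonyl carbon in the aldehyde. Each reaction energy is taken between the separate, relaxed molecules of the two sides; electronic energies in the gas phase are used throughout; one set of geometries, optimised at B3LYP-D3(BJ)/def2-SVP, serves both levels. The reaction energy of this step is 29.9 kcal/mol at B3LYP-D3(BJ)/def2-SVP, 24.1 kcal/mol at B3LYP-D3(BJ)/def2-TZVP; that is a shift of -5.8 kcal/mol. Among the 167 steps counted for this class, the median shift is -5.9 kcal/mol, with eight of ten between -7.3 kcal/mol and -5.4 kcal/mol; this step, one of those counted, lies inside that span. On a further step of the class, the estimate of the reaction energy at B3LYP-D3(BJ)/def2-TZVP is the value at B3LYP-D3(BJ)/def2-SVP less 5.9 kcal/mol; 1.4 kcal/mol is the margin, that span's farthest reach from its median; it is the shift's spread that the margin measures: how near either level comes to the true value is another matter. Worked on this step, 29.9 kcal/mol less 5.9 kcal/mol makes 24.0 kcal/mol; the calculation at B3LYP-D3(BJ)/def2-TZVP has 24.1 kcal/mol, 0.1 kcal/mol away, inside the margin. B3LYP-D3(BJ)/def2-TZVP puts this step's reaction energy too low: on the same geometries ωB97M-V/def2-TZVP gives +31.6 kcal/mol.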